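`CC(C)(C)[C:5]#[N+:1][CH-:10]/[CH:9]=[CH:8]\[CH3:6]`

One position varies across this series: the group on C5, which is tert-butyl, 4-(methoxycarbonyl)phenyl, 4-acetylphenyl or phenyl. The tert-butyl member shows the reaction that all four share: `CC(C)(C)[C:5]#[N+:1][CH-:10]/[CH:9]=[CH:8]\[CH3:6]>>CC(C)(C)/[CH:5]=[N:1]/[CH:10]=[CH:9]\[CH:8]=[CH2:6]`. On the left, C5 is triply bonded to N1, N1 carries the formal positive charge and C10 the formal negative charge. From C10 a chain runs through C9 and C8, which are joined by a double bond, to the methyl carbon C6, and H6 is one of its hydrogens. In the reaction H6-C6 breaks and H6-C5 forms, in the same step. The drawn bonds along the chain shift as well: C6-C8 rises to a double bond, C8-C9 drops to a single bond and C9-C10 rises to a double bond. The product is an uncharged chain with double bonds from C5 to N1, from C10 to C9 and from C8 to C6.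

The variation stands directly on C5, the carbon that takes up H6. As drawn, the members fall into two groups. In the tert-butyl member, C5 bears a saturated carbon that carries three methyl groups. In the other three it bears a six-membered benzene ring: `C/C=C\[CH-][N+]#Cc1ccc(C(=O)OC)cc1`, `C/C=C\[CH-][N+]#Cc1ccc(C(C)=O)cc1` and `C/C=C\[CH-][N+]#Cc1ccccc1`. Within this group, the ring carbon opposite the point of attachment carries an ester group in the 4-(methoxycarbonyl)phenyl member, an acetyl group in the 4-acetylphenyl member and a hydrogen in the phenyl member.

How high is the climb in each case? The setting, unless another is named: electronic energy, ωB97M-V/def2-TZVP//B3LYP-D3(BJ)/def2-SVP, the gas phase, with a barrier measured from the minimum at the reactant end of the path. Across the four members, in rising order of the barrier in electronic energy above the minimum at the reactant end of the path at ωB97M-V/def2-TZVP//B3LYP-D3(BJ)/def2-SVP in the gas phase: the 4-acetylphenyl member, 11.2 kcal/mol; the tert-butyl member, 13.0 kcal/mol, and the 4-(methoxycarbonyl)phenyl member, 13.1 kcal/mol, and the phenyl member, 13.3 kcal/mol, about the same.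

Does the reaction energy change from member to member along with the barrier? The comparison sets each reactant against its product, a chain of the kind `C=C/C=C\N=C\C(C)(C)C`. In rising order of the reaction energy in electronic energy between the minima at the two ends of the path at ωB97M-V/def2-TZVP//B3LYP-D3(BJ)/def2-SVP in the gas phase: the tert-butyl member, -27.0 kcal/mol; the 4-acetylphenyl member, -25.5 kcal/mol, and the phenyl member, -25.0 kcal/mol, about the same; the 4-(methoxycarbonyl)phenyl member, -23.6 kcal/mol.

Where does H6 stand between its two carbons at the saddle point? H6-C5 at the transition state of the tert-butyl member, 1.43 Å, is longer than H6-C6, 1.30 Å. With a benzene ring on C5, H6-C5 at the transition state of the 4-(methoxycarbonyl)phenyl member, 1.45 Å, is longer than H6-C6, 1.29 Å, H6-C6 at the transition state of the 4-acetylphenyl member, 1.29 Å, is shorter than H6-C5, 1.45 Å, and H6-C6 at the transition state of the phenyl member, 1.29 Å, is shorter than H6-C5, 1.45 Å.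

The same transfer can be read in bond orders, and the bond orders are of Wiberg's kind, in the IAO basis, at B3LYP-D3(BJ)/def2-SVP. How far has the change in the two bonds come at the saddle point? The two forming and breaking bonds have made 43% of their change in bond order on average at the transition state of the tert-butyl member, and the two forming and breaking bonds have made 41% of their change in bond order on average at the transition state of the 4-(methoxycarbonyl)phenyl member. For the remaining two groups, the two forming and breaking bonds have made 41% of their change in bond order on average at the transition state of the 4-acetylphenyl member, and the two forming and breaking bonds have made 42% of their change in bond order on average at the transition state of the phenyl member.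

How evenly do the two bonds share this change? The calculation arrives at a synchronicity of 0.99 at the transition state of the tert-butyl member, beside a synchronicity of 0.98 at the transition state of the 4-(methoxycarbonyl)phenyl member. The two remaining structures have a synchronicity of 0.98 at the transition state of the 4-acetylphenyl member and a synchronicity of 0.98 at the transition state of the phenyl member. Bond by bond, at the transition state of the tert-butyl member, H6-C6 and H6-C5 are about equally far along, and H6-C6 and H6-C5 are about equally far along at the transition state of the 4-acetylphenyl member. As for the place of the saddle point on the path, the transition state is central in all four members.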